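One open carbon chain runs from a methyl group at one end to a vinyl group at the other, and a pyrrolidine ring sits on it as the one substituent: `C1CCN(/[C:5]([CH:1]=[CH2:6])=[CH:8]/[CH:7]=[CH:4]\[CH3:10])C1>>C1CCN([C:5](=[CH:1]/[CH3:6])/[CH:8]=[CH:7]\[CH:4]=[CH2:10])C1`. The step drawn here, read from left to right, is a [1,7]-sigmatropic hydrogen shift.

In the reactant, seven carbons make up the chain, in the order C6, C1, C5, C8, C7, C4, C10. The two reacting ends are C10 and C6. C10 is the methyl carbon, bearing H10 and two further hydrogens, and its one carbon neighbour is C4. C6 is a methylene end with two hydrogens, doubly bonded to C1. The five-membered pyrrolidine ring, four carbons and one nitrogen, is bonded through that nitrogen to C5. C5 is the one chain carbon with no hydrogen; it stands next to C1 and is two bonds away from the reacting end C6. C1, C8, C7 and C4 each bear one hydrogen. Three double bonds are drawn along the chain, C6 to C1, C5 to C8 and C7 to C4, with single bonds between them.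

The H10-C10 bond breaks and the H10-C6 bond forms. In the same step, C10-C4, C7-C8 and C5-C1 each rise to a double bond, while C4-C7, C8-C5 and C1-C6 each drop to a single bond. The bonds of the pyrrolidine ring and the bond from its nitrogen to C5 are the same on both sides of the drawing.

The product, `[CH2:10]=[CH:4]/[CH:7]=[CH:8]\[C:5](=[CH:1]/[CH3:6])N1CCCC1`, has a new methyl group at C6 and a new methylene end at C10, and the pyrrolidine-bearing C5 is now doubly bonded to C1.

B3LYP-D3(BJ)/def2-SVP, gas phase, for energies, geometries and harmonic frequencies alike; in this class one molecule passes through the saddle point, and both barriers count from the reactant at its lowest located minimum. The energy that vibrations keep at absolute zero, the zero-point energy, differs between starting point and saddle point: that difference is added. This reaction's barrier: 22.0 kcal/mol in electronic energy, 19.9 kcal/mol with zero-point energy; the correction is -2.1 kcal/mol. 333 reactions of the class are counted: their median correction is -2.6 kcal/mol, and four of five run from -3.0 kcal/mol to -2.2 kcal/mol. A margin of 0.4 kcal/mol around the electronic barrier less 2.6 kcal/mol took in at least four in five of these reactions: keep it for a further reaction. Here: 19.4 kcal/mol with the median correction, 19.9 kcal/mol by the calculation: 0.5 kcal/mol apart, outside the margin. On the same geometries the more reliable ωB97M-V/def2-TZVP gives this step an electronic barrier of 29.2 kcal/mol.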